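Look at the board with me: `c1c(ccc(c1)C(C)C)C(=O)c1cn(nn1)-c1[c:4](cccc1C)[O-:5].C[CH2:9][Br:3]>>CC(C)c1ccc(cc1)C(=O)c1nnn(c1)-c1c(ccc[c:4]1[O:5][CH2:9]C)C.[Br-:3]`. What sits on the reacting atoms? O5 carries the negative charge and is bonded to C4, a carbon of a benzene ring. The ring carbon next to C4 bears a five-membered ring with three nitrogens, and that ring carries a ketone with an isopropylphenyl group. C9 is a methylene carbon bonded to a methyl group and to Br3. What must change? O5-C9 forms and C9-Br3 breaks.

The change drawn is a displacement of halide from an alkyl halide by an aryloxide.

Two questions are open. How high is the barrier of this step, and what does that word mean when one saddle point can carry several numbers?

For the count you need the setting: gas-phase electronic energy, with barriers counted from the separated molecules, except where stated. The source of both energies and geometries is OrbMol v2, which is a neural network potential.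

How high, then? This step has a 5.3 kcal/mol barrier, in electronic energy, above the separate molecules. The path began from a single starting conformer.

What happens when you leave bare electronic energy behind? Your next kind of energy is free energy, with its low modes after Grimme. In that treatment each vibration's entropy lies between that of a harmonic oscillator and that of a free rotor, the softer vibrations standing closer to the rotor, while zero-point energy and enthalpy stay harmonic. The step now has an 18.1 kcal/mol barrier, in free energy (298 K, 1 atm, low modes after Grimme), above the separate molecules. Put as a shift, in free energy, the barrier from the separate molecules is 12.8 kcal/mol above its value in electronic energy.

Now the other question: from where do you count? Two partners offer two zeros. Beside the numbers you have, the same saddle point carries a 15.2 kcal/mol barrier, in electronic energy, above the two partners' complex. Counting from the complex of both partners instead of the separated molecules puts 9.9 kcal/mol on the electronic barrier. In free energy, this saddle point carries a 16.4 kcal/mol barrier, in free energy, above the complex of both partners. The potential imitates ωB97M-V/def2-TZVPD.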